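`[CH:7]#[N+:6][O-:1].CC(C)N(C)[C:9]#[N:5]`

A single hydrogen sits on C7 of the nitrile oxide `[CH:7]#[N+:6][O-:1]`, and C9 of the cyano compound `CC(C)N(C)[C:9]#[N:5]` bears an amino nitrogen that carries a methyl group and an isopropyl group. The product drawn on the right is `CC(C)N(C)[c:9]1[o:1][n:6][cH:7][n:5]1`. The step drawn here, read from left to right, is a 1,3-dipolar cycloaddition of a nitrile oxide to a cyano group. On the left stand two separate molecules. In the nitrile oxide, C7 is triply bonded to N6, which bears a formal positive charge, and O1 bears a formal negative charge. In the other molecule, C9 is triply bonded to N5. On the right stands a single molecule with a five-membered ring made of C9, O1, N6, C7 and N5; the nitrile oxide supplies three of these ring atoms and the cyano group supplies two. Two bonds form. C7-N5 is a new bond from the carbon of the nitrile oxide to the nitrogen of the cyano group, and O1-C9 is a new bond from the oxygen of the nitrile oxide to the cyano carbon. C7-N6 drops to a double bond, and N5-C9 drops to a double bond. The product carries no formal charge on N6 or O1. The amino nitrogen stands on the ring carbon that is bonded to O1, and the hydrogen stands on the ring carbon that is bonded to N5 and N6. Geometries, harmonic frequencies and energies are all computed at B3LYP-D3(BJ)/def2-SVP in the gas phase; both reaction energies are taken between the separate, relaxed molecules of the two sides, the reactant side's energy being taken off the product side's; the class is one in which two molecules become one. This step's reaction energy is -63.4 kcal/mol in electronic energy and -57.8 kcal/mol with zero-point energy: a correction of +5.6 kcal/mol. Every vibration keeps some energy even at absolute zero, its zero-point energy; where two molecules join, part of their translation and rotation turns into new vibrations, which add to the product side's zero-point energy. Class aside, over 22,029 computed steps in which two molecules become one, none larger than 28 non-hydrogen atoms, the median of the corrections is +4.5 kcal/mol and four in five fall between +3.4 kcal/mol and +5.6 kcal/mol; so a step of no known class is estimated by its electronic reaction energy plus 4.5 kcal/mol, with 1.1 kcal/mol as the margin. That count is mostly of cycloadditions, though, and a whole class of any kind can lie outside its margin. In this class by itself 66 steps are counted: a median correction of +4.1 kcal/mol, with four in five from +3.7 kcal/mol to +5.3 kcal/mol; this step's own correction lies over that range. For a further step of the class: add 4.1 kcal/mol to its electronic reaction energy to obtain the one with zero-point energy; margin 1.2 kcal/mol (how far that range reaches from its median); the two margins come from how far the corrections scatter; the error of the level itself is in neither. On this step, by the count of molecules alone, -63.4 kcal/mol plus 4.5 kcal/mol gives -58.9 kcal/mol, 1.1 kcal/mol from the computed -57.8 kcal/mol: inside the count's margin of 1.1 kcal/mol. The class's rule on this step: -63.4 kcal/mol plus 4.1 kcal/mol gives -59.3 kcal/mol, 1.5 kcal/mol from the computed -57.8 kcal/mol, outside the class's margin of 1.2 kcal/mol; on this step the rule by the count of molecules is the closer of the two.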